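`[H]/N=[C:4](\C)[NH2:6].C[C:1]1=[CH:9]C1`

Four atoms make up the ring in which the bonds change at the saddle point: C4, N6, C1 and C9. Two of them, C4 and N6, come from `[H]/N=[C:4](\C)[NH2:6]`, where the amino nitrogen N6 is bonded to the imine carbon C4. The other two, C1 and C9, are the doubly bonded carbons in the three-membered ring of `C[C:1]1=[CH:9]C1`; C1 bears the methyl group, C9 a hydrogen.

What must happen to reach `[H]/N=[C:4](\C)[CH:9]1C[C:1]1(C)[NH2:6]`? The bond C9-C4 forms and the bond C1-N6 forms, while C4-N6 breaks and C1-C9 drops to a single bond. The amino group ends on C1 beside the methyl group, and the imine carbon ends on C9. The three-membered carbon ring is kept.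

On what footing are the energies counted? Here energies are given in electronic energy at B3LYP-D3(BJ)/def2-SVP in the gas phase, unless something else is named, and a barrier is counted from the separated molecules. The saddle point and the minima on both sides were optimised at B3LYP-D3(BJ)/def2-SVP; every other level is a single point on those geometries.

How high is the barrier for exchanging these bonds, and what does each level say? In the calculation, on the geometries optimised at B3LYP-D3(BJ)/def2-SVP, the saddle point's and those of the minima on both sides, the barrier in electronic energy above the separated molecules in the gas phase comes to 37.0 kcal/mol at B3LYP-D3(BJ)/def2-SVP, 44.1 kcal/mol at B3LYP/def2-SVP and 39.2 kcal/mol at ωB97M-V/def2-TZVP.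

How large is the shift for the first of the two single-point levels? The computed energies show that, set against B3LYP-D3(BJ)/def2-SVP, B3LYP/def2-SVP//B3LYP-D3(BJ)/def2-SVP raises the barrier, counted from the separated molecules, by 7.2 kcal/mol, both in electronic energy in the gas phase.

And what is the shift for the other one? For this saddle point, set against B3LYP-D3(BJ)/def2-SVP, ωB97M-V/def2-TZVP//B3LYP-D3(BJ)/def2-SVP raises the barrier, counted from the separated molecules, by 2.2 kcal/mol, both in electronic energy in the gas phase.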